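`CC[C:5]#[N+:7][CH2-:3].CS[CH:1]=[CH2:9]`

On the drawn structures an ethyl group sits on C5 of the nitrile ylide `CC[C:5]#[N+:7][CH2-:3]`, and C3, at the other end of its three-atom chain, is a methylene end with a formal negative charge. In the alkene `CS[CH:1]=[CH2:9]` a methylsulfanyl group sits on C1, and C9 is a methylene end. The product side is the single molecule `CC[C:5]1=[N:7][CH2:3][CH2:9][C@H:1]1SC`. The step drawn here, read from left to right, is a 1,3-dipolar cycloaddition of a nitrile ylide to an alkene. The ylide places a formal positive charge on N7, the middle atom of its chain, which carries a carbon-nitrogen triple bond to C5. The product carries no formal charges and has a five-membered ring holding one nitrogen atom. Two bonds are new on the product side: C5-C1 and C3-C9. C1-C9 drops to a single bond. The carbon-nitrogen triple bond of the ylide appears in the ring as a double bond. No pair of atoms bonded on the reactant side is parted on the product side. C1 is a stereocentre in the product, drawn with one defined configuration. Throughout this class two molecules become one; each reaction energy is the difference between the separate, relaxed molecules of the two sides: what the product side has, less what the reactant side has; a single level serves throughout, B3LYP-D3(BJ)/def2-SVP in the gas phase, for geometries and harmonic frequencies too. This step has an electronic reaction energy of -72.0 kcal/mol; with zero-point energy it stands at -66.1 kcal/mol: a correction of +5.9 kcal/mol. The correction is a change in zero-point energy, the energy that every vibration keeps even at absolute zero: where two molecules join, part of their translation and rotation turns into new vibrations, which add to the product side's zero-point energy. Across all classes, over 22,029 computed steps in which two molecules become one (none larger than 28 non-hydrogen atoms), the middle one of the corrections is +4.5 kcal/mol; four in five stay between +3.4 kcal/mol and +5.6 kcal/mol; for a step whose class is not counted, that gives: electronic reaction energy plus 4.5 kcal/mol, margin 1.1 kcal/mol. That margin comes from the classes counted, most of them cycloadditions, and holds less often outside them. Among 262 counted steps of this class the median correction is +6.1 kcal/mol; +5.6 kcal/mol to +6.6 kcal/mol holds four in five; this step lies inside that range. Knowing the class sharpens the estimate: add 6.1 kcal/mol to the electronic reaction energy of a further step to reach the one with zero-point energy, margin 0.5 kcal/mol (how far that range reaches from its median); it is the correction's spread that the margin measures: how accurate the reaction energy is at this level is another matter. For this step the count of molecules alone leads to -67.5 kcal/mol, the calculation to -66.1 kcal/mol: a gap of 1.4 kcal/mol, outside the count's margin of 1.1 kcal/mol. The class's rule yields -72.0 kcal/mol plus 6.1 kcal/mol, that is -65.9 kcal/mol, and leaves 0.2 kcal/mol to the computed -66.1 kcal/mol: inside the class's margin of 0.5 kcal/mol; of the two the class's rule lands nearer.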